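A: Look at `C[C:1]1([CH:2]=[O:7])N[CH:4]1[OH:6]` as drawn. A three-membered ring holds C1, the nitrogen and C4. C1 carries a methyl group and a formyl group, whose carbon is C2 and whose oxygen is O7. C4 carries a hydroxyl group, O6 with H6.

B: And the product?

A: `C/[C:1](N[CH:4]=[O:6])=[CH:2]/[OH:7]`. The ring is gone. C1-C4 breaks, O6-H6 breaks, O7-H6 forms. In the drawing C4-O6 rises to a double bond, C1-C2 rises to a double bond, and C2-O7 drops to a single bond. C4 stays on nitrogen as a formyl carbon, and an enol spans C1 and C2.

B: Count the reacting atoms for me.

A: O6, C4, C1, C2, O7 and H6. At the transition state they form a ring of six atoms.

B: What would one say from the structures alone?

A: A forecaster who saw only the drawings expected the opening of the small ring and the new amide carbonyl to give a large driving force. The forecaster reasoned that this should bring the barrier below that of an ordinary fragmentation of this type. It reasoned that moving a hydrogen between two oxygens while a carbon-carbon bond breaks would still cost something, and that the formyl group would have to turn to bring O7 within reach of H6.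

B: And the sequence?

A: The forecaster thought the ring bond C1-C4 weak and expected it to stretch first. Negative charge should then gather on O7 until that oxygen could take H6. The hydrogen transfer was expected to finish beyond the top. The forecaster pictured a central transition state and a path in two stages over a single barrier.

B: Then fix the conventions.

A: For the energies, what follows is electronic energy at B3LYP-D3(BJ)/def2-SVP in the gas phase wherever nothing else is named, with each barrier counted from the minimum at the reactant end of the path. For the bonds, bond orders are Wiberg bond orders in the IAO basis.

B: How high is the top?

A: The calculation finds a barrier of 7.0 kcal/mol in electronic energy above the minimum at the reactant end of the path at B3LYP-D3(BJ)/def2-SVP in the gas phase. On the same geometries, the second level yields a barrier of 10.7 kcal/mol in electronic energy above the minimum at the reactant end of the path at ωB97M-V/def2-TZVP//B3LYP-D3(BJ)/def2-SVP in the gas phase.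

B: Against the estimate?

A: On the height, the blind forecast of 28.0 kcal/mol for the barrier in electronic energy above the minimum at the reactant end of the path at B3LYP-D3(BJ)/def2-SVP in the gas phase lies 21.0 kcal/mol over the calculated value.

B: Where on the path does the top stand?

A: In the calculation, the transition state lies at 31% of the stretch of the path in which the bonds change. The blind forecast that the transition state would be central does not hold: judged by how far the bond changes have come, the transition state is early.

B: Which of the breaking bonds has moved further there?

A: By the bond orders, at the transition state, O6-H6 is less advanced than C1-C4. Concerning the sequence along the whole path, the blind forecast that C1-C4 would change before O6-H6 along the path has the numbers leaning for it: they put C1-C4 ahead at the transition state, though not by enough on every measure for a firm call.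

B: Show me the molecule beyond the top. Where is H6, and what remains of the ring bond?

A: Past the saddle point, 51% into the stretch of the path in which the bonds change, the electronic energy at B3LYP-D3(BJ)/def2-SVP in the gas phase stands at 3.2 kcal/mol below the minimum at the reactant end of the path; O7-H6 is 0.99 Å long (bond order 0.70), O6-H6 is 1.53 Å long (0.16), C1-C4 is 2.06 Å long (0.15).

B: Is there a pause anywhere along the way?

A: As to the shape of the path: the blind forecast that the path would run in two stages does not hold: the path runs in one stage.

B: Then the product end. What separates C1 from C4, and O6 from H6?

A: Close to the end, 98% into the stretch of the path in which the bonds change, the electronic energy at B3LYP-D3(BJ)/def2-SVP in the gas phase stands at 11.9 kcal/mol below the minimum at the reactant end of the path; O7-H6 is 0.98 Å long (bond order 0.79), O6-H6 is 1.96 Å long (0.05), C1-C4 is 2.28 Å long (0.04).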